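A: In `COC/[C:7](=[CH:2]/[C:9](C)=[N:5]/C)[CH3:1]>>COC[C:7](/[CH:2]=[C:9](/C)[NH:5]C)=[CH2:1]`, the bond H1-N5 has to form and the bond H1-C1 has to break.

B: Where do those two atoms sit?

A: C1 is a methyl carbon on C7, and N5 is the imine nitrogen, which carries a methyl group of its own. The hydrogen H1 travels from one end of the chain to the other.

B: And the carbon chain between C1 and N5?

A: C1-C7 rises to a double bond, C7-C2 drops to a single bond, C2-C9 rises to a double bond and C9-N5 drops to a single bond.

B: What do we call the step?

A: As drawn, from left to right, this step is a [1,5] sigmatropic shift of hydrogen from a methyl group, cis to the imine carbon and facing the lone pair of nitrogen, to the nitrogen of a 1-azadiene, giving a dienamine.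

B: How high is its barrier, then? Is that one number, or several?

A: Start with one convention: unless something else is named, barriers are counted from the reactant at its lowest located minimum and given in electronic energy, in the gas phase, at ωB97M-V/def2-TZVP//B3LYP-D3(BJ)/def2-SVP. The hydrogen has to cross a 26.8 kcal/mol barrier above the reactant at its lowest located minimum, in electronic energy at ωB97M-V/def2-TZVP//B3LYP-D3(BJ)/def2-SVP in the gas phase.

B: That is one saddle point at one level. What happens if the geometries stay as they are and only the energy method changes?

A: With the saddle point and the minima on both sides kept as optimised at B3LYP-D3(BJ)/def2-SVP, the barrier in electronic energy above the reactant at its lowest located minimum in the gas phase comes to 22.3 kcal/mol at B3LYP-D3(BJ)/def2-SVP, 24.3 kcal/mol at B3LYP-D3(BJ)/def2-TZVP, 25.5 kcal/mol at ωB97X-D/6-311+G(d,p), 25.9 kcal/mol at ωB97X-D/def2-TZVP and 26.8 kcal/mol at ωB97M-V/def2-TZVP.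

B: Take the level of the geometries as the reference. What does each change amount to?

A: Begin with the same functional: in electronic energy in the gas phase, the change from B3LYP-D3(BJ)/def2-SVP to B3LYP-D3(BJ)/def2-TZVP//B3LYP-D3(BJ)/def2-SVP raises the barrier, counted from the reactant at its lowest located minimum, by 2.0 kcal/mol.

B: And the other two?

A: For one of them, in electronic energy in the gas phase, the change from B3LYP-D3(BJ)/def2-SVP to ωB97X-D/6-311+G(d,p)//B3LYP-D3(BJ)/def2-SVP raises the barrier, counted from the reactant at its lowest located minimum, by 3.2 kcal/mol. For the remaining one, in electronic energy in the gas phase, the change from B3LYP-D3(BJ)/def2-SVP to ωB97X-D/def2-TZVP//B3LYP-D3(BJ)/def2-SVP raises the barrier, counted from the reactant at its lowest located minimum, by 3.6 kcal/mol.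

B: All of that belongs to one medium. Does a solvent continuum move the saddle point?

A: With one model of the polar solvent, going from the gas phase to a conductor-like polarizable continuum model of acetonitrile at B3LYP-D3(BJ)/def2-SVP, in electronic energy, moves the barrier, counted from the reactant at its lowest located minimum, by 0.4 kcal/mol: the two values count as about the same. With its second model, going from the gas phase to the SMD (solvation model based on density) continuum model of acetonitrile at B3LYP-D3(BJ)/def2-SVP, in electronic energy, moves the barrier, counted from the reactant at its lowest located minimum, by 0.7 kcal/mol: the two values count as about the same.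

B: And the other solvent?

A: Here again there are two models. In the one, going from the gas phase to a conductor-like polarizable continuum model of toluene at B3LYP-D3(BJ)/def2-SVP, in electronic energy, moves the barrier, counted from the reactant at its lowest located minimum, by 0.2 kcal/mol: the two values count as about the same. In the other, going from the gas phase to the SMD (solvation model based on density) continuum model of toluene at B3LYP-D3(BJ)/def2-SVP, in electronic energy, moves the barrier, counted from the reactant at its lowest located minimum, by 0.3 kcal/mol: the two values count as about the same.

B: Where does the step lead, once the hydrogen sits on N5?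

A: The step shows a reaction energy of 0.9 kcal/mol between the minima at the two ends of the path, in electronic energy at B3LYP-D3(BJ)/def2-SVP in the gas phase. It also shows a reaction energy of 1.7 kcal/mol between the minima at the two ends of the path, in electronic energy at ωB97M-V/def2-TZVP//B3LYP-D3(BJ)/def2-SVP in the gas phase.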